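Which bonds have to be made and broken in `O=[C:8]1[CH:3]=[C:6](C(F)(F)F)[C@@H:2]1C(F)F>>O=[C:8]=[CH:3]/[C:6](C(F)(F)F)=[CH:2]\C(F)F`? C8-C2 breaks, and no new bond forms between atoms that were apart. Every other change is a change of order between atoms that stay joined.

What surrounds the bond that breaks? The reactant has a four-membered ring of C8, C3, C6 and C2. C8 carries the oxygen as a carbonyl group. C3 carries one hydrogen and is doubly bonded to C6, and C6 bears the trifluoromethyl group. C2 bears one hydrogen and the difluoromethyl group, and it is the one stereocentre as drawn. The bond to be broken joins this stereocentre to the carbonyl carbon.

What becomes of the ring carbons? They end up as an open chain running C8, C3, C6, C2. C8-C3 rises to a double bond. C8 keeps its double bond to the oxygen, so it is a ketene carbon with two double bonds and no hydrogen. C3-C6 drops to a single bond. C6-C2 rises to a double bond, so C2 is no stereocentre in the product.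

Where do the substituents go? The trifluoromethyl group stays on C6 and the difluoromethyl group stays on C2, so the two fluorinated groups stand at the two ends of the new carbon-carbon double bond. No atom enters or leaves, and the two structures are isomers. All four bond changes belong to the same step.

How high is the barrier to this ring opening? Each number in a solvent rests on single points at the gas-phase geometries, in electronic energy at B3LYP-D3(BJ)/def2-SVP, and is set against the gas phase; the barrier is counted from the minimum at the reactant end of the path; up to 0.5 kcal/mol counts as about the same. In the calculation, this ring opening meets a barrier of 26.8 kcal/mol in the gas phase.

Acetonitrile raises the barrier by 1.5 kcal/mol in the conductor-like model and raises it by 1.9 kcal/mol in SMD. Toluene raises the barrier by 0.8 kcal/mol in the conductor-like model and raises it by 1.2 kcal/mol in SMD. Acetonitrile leaves the barrier 0.7 kcal/mol above where toluene leaves it, both in the conductor-like model.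

Charges are IAO charges. The labelled atoms are the ring carbons C8, C3, C6 and C2 as drawn in the reactant: C8-C2 breaks, C8-C3 rises to a double bond, C6-C2 rises to a double bond, and C3-C6 drops to a single bond. At the transition state the labelled atoms bear 0.21 e more charge, signs aside, than at the reactant end of the path. In every 100 steps computed alike whose labelled atoms bear over 0.10 e more charge, signs aside, at the transition state, acetonitrile in the conductor-like model lowers the barrier in 64, raises it in 15 and leaves it about the same in 21: this step belongs to the 15 with the higher barrier; in SMD acetonitrile raises this step's barrier.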